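The methyl member: `[BH3-:6][NH3+:7].C/[CH:1]=[N:9]/C>>[BH2:6][NH2:7].C[CH2:1][NH:9]C`. The 3-chlorophenyl member: `[BH3-:6][NH3+:7].C/[N:9]=[CH:1]/c1cccc(Cl)c1>>[BH2:6][NH2:7].C[NH:9][CH2:1]c1cccc(Cl)c1`.

The pair shown is made of two reactions of a single class: from left to right as drawn, a transfer of two hydrogens from an amine borane to an imine each time.

The one change between the two structures is the group on C1: a methyl group in the methyl member, a 3-chlorophenyl group in the 3-chlorophenyl member. On the left-hand side of each reaction stand two molecules: the amine borane, with H7 on N7 and H6 on B6, and the imine, with its double bond between C1 and N9. On the right-hand side stand a boron-nitrogen compound that has neither H7 nor H6 and carries no formal charges, and an amine. In both members the right-hand side has two bonds that the left-hand side does not have, H7-N9 and H6-C1, and two bonds are gone, H7-N7 and B6-H6. C1-N9 drops to a single bond. The changed group sits directly on C1, an atom whose bonds change, on both sides: on the left-hand side C1 is the imine carbon, on the right-hand side it is the carbon that holds the former H6. In the 3-chlorophenyl member a ring carbon is bonded to C1, and the chlorine stands further off, at the meta position of that ring.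

The four reaction energies are electronic energies, computed at B3LYP-D3(BJ)/def2-SVP; lower means further towards the negative; at 1.0 kcal/mol or less apart, two reaction energies are too close to call; reactants and products keep their gas-phase structures, and the solvent model is applied to these in a single-point calculation; right-hand side less left-hand side, taken between the separate, relaxed molecules of the two sides: that is either member's reaction energy.

Taken in the gas phase, the reaction energy is -26.5 kcal/mol in the methyl member's case and -24.1 kcal/mol in the 3-chlorophenyl member's, so that the methyl member lies 2.4 kcal/mol lower.

The methyl member's reaction energy in a conductor-like polarizable continuum model of toluene amounts to -20.1 kcal/mol, the 3-chlorophenyl member's to -18.0 kcal/mol, so that the methyl member lies 2.1 kcal/mol lower.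

Run the 3-chlorophenyl member's reaction forwards and the methyl member's backwards, on paper: the energy of that exchange is the 3-chlorophenyl member's reaction energy less the methyl member's.

The shifts from the gas phase to the conductor-like model of toluene are +6.4 kcal/mol (the methyl member) and +6.1 kcal/mol (the 3-chlorophenyl member); with its sign, the difference is +2.4 kcal/mol before and +2.1 kcal/mol after the change, 0.3 kcal/mol apart.

Within the class (151 counted pairs from 125 reactions), this change of medium shifts a reaction energy by 6.0 kcal/mol and the difference within a pair by 0.3 kcal/mol, median sizes; in eight pairs out of ten the difference changes by at most 0.6 kcal/mol; ranking is possible in the gas phase for 95 pairs: in the conductor-like model of toluene the ranking comes out the same in 93, opposite in none, too close to call in 2; this pair is part of that count.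

In the case of one more pair from this class, take the difference as it stands in the gas phase and use that value in the conductor-like model of toluene: eight pairs out of ten stay within 0.6 kcal/mol; of the 95 ranked pairs the ranking survives in 93; one reaction energy alone shifts by 6.0 kcal/mol in the median, at least double the 0.3 kcal/mol of a difference; what is measured is the change of medium, not the error of the continuum model.

For this pair the rule is off by 0.3 kcal/mol, a miss within the 0.6 kcal/mol that covers eight pairs in ten; the ranking is the same both times: the methyl member lies lower in the gas phase and in the conductor-like model of toluene.

How often such an estimate holds was counted on some computed cases of the class; for further cases it may hold less often.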